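Two bonds must break in `CC(C)(C)[C@@H:2]1[CH:6]=[CH:9][CH2:8][C:1](=O)[O:5]1>>CC(C)(C)/[CH:2]=[CH:6]\[CH:9]=[CH2:8].O=[C:1]=[O:5]`, namely C8-C1 and C2-O5. Four further bonds change in the drawn structures: C8-C9 rises to a double bond, C6-C2 rises to a double bond, O5-C1 rises to a double bond, and C9-C6 drops to a single bond.

The step drawn here, read from left to right, is a retro-hetero-Diels-Alder loss of carbon dioxide from a 3,6-dihydro-2-pyranone to a diene.

The reactant is a cyclic ester, and its six-membered ring can be walked atom by atom: C1, O5, C2, C6, C9, C8 and back to C1. C1 is the carbonyl carbon. It bears the exocyclic oxygen and is bonded to the ring oxygen O5 and to the methylene carbon C8. C6 and C9 are the two alkene carbons of the ring, and each bears one hydrogen. C2 is the stereocentre of the molecule: it is bonded to O5, to C6, to one hydrogen and to a tert-butyl group. That tert-butyl group is the one substituent on the ring. It stands on C2, an end of one breaking bond, and directly next to the alkene carbon C6. C8, at an end of the other breaking bond, bears two hydrogens and no further group, and C1, its partner, bears the carbonyl oxygen.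

The two products can now be read off by cutting the ring at its two breaking bonds. One fragment holds C1, O5 and the carbonyl oxygen, and this is carbon dioxide, with its carbon doubly bonded to each oxygen. The other fragment is an open chain of four carbons, C2, C6, C9 and C8, with the tert-butyl group still on C2. In this chain C8 is a terminal methylene carbon, and C2 is a stereocentre no more. The chain is drawn as a diene whose double bond between C2 and C6 has the tert-butyl group and C9 on the same side.

How far a bond has come means the share that it has made of its change in Wiberg bond order between the path's two ends; energies are electronic, at B3LYP-D3(BJ)/def2-SVP, in the gas phase, counted from the minimum at the reactant end of the path.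

48.3 kcal/mol up to the saddle point, +7.7 kcal/mol from end to end of the path.

At the saddle point C8-C1 measures 1.79 Å (bond order 0.59) and C2-O5 measures 2.31 Å (bond order 0.21).

There the two breaking bonds have come 58% of their way on the mean; in its class, 409 steps computed alike, the median is 53% and eight of ten lie between 50% and 56%: this step lies over the upper end of that span.

Up to a reaction energy of -0.4 kcal/mol, their median, these steps make up the half with the lower reaction energies, with saddle points at a median of 53%; the other half at 54%: within a point of each other: in this class the two halves do not part; this step is of the half with the higher reaction energies.

Three classes, computed alike and ordered by their median reaction energies, each with that median and, behind it, the median of how far the bonds have come at its saddle points: 274 steps of the kind a retro-Diels-Alder loss of dinitrogen from a 3,6-dihydropyridazine to a diene: -31.5 kcal/mol, 38%; 434 steps of the kind a 1,3-dipolar cycloaddition of an azide to an alkene: -21.0 kcal/mol, 35%; this step's own class, 409 steps: -0.4 kcal/mol, 53%.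

Over the steps of this step's class the bond in C8-C1's place is the further along at the saddle point in 0 of every 100, the one in C2-O5's place in 100; in 0 the two are level or no call can be made; in this step C2-O5 is the further along.

In this step's class the bonds have come within 3 points of the class's median in eight of ten or more of the steps: so much to allow for on a next step of the class. With the geometries unchanged, a better level, ωB97M-V/def2-TZVP, gives this step a barrier of 55.4 kcal/mol.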